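Student: How does the barrier of this ethyl shift move when the same saddle point is evaluated at other levels?

Tutor: Let us begin with the structures as drawn. The reactant `C[CH2:9][C@@H:7]1C[C-:6](O)[O+:2]=[N:3]1` is a ring of five atoms. C7 carries the ethyl group through its methylene carbon C9, and its ring neighbours are N3 and a methylene carbon. C6, on the other side of that methylene carbon, bears a hydroxyl group and a formal negative charge, and it is bonded to O2, which is drawn with a formal positive charge and a double bond to N3. In the product `C[CH2:9][C:6]1(O)C[CH:7]=[N:3][O:2]1` the ethyl group stands on C6 beside the hydroxyl group. C9-C7 breaks and C6-C9 forms. The double bond is now drawn between C7 and N3, and both formal charges are gone. At the saddle point the reacting atoms form a ring of four atoms.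

The saddle point and the minima on both sides of it were optimised at B3LYP-D3(BJ)/def2-SVP; each further level is a single point on those geometries. How high is the climb, and by how much does the number move from one level to another?

A convention comes before any energy: barriers are counted from the minimum at the reactant end of the path; unless something else is named they are given in electronic energy, in the gas phase, at B3LYP-D3(BJ)/def2-SVP.

Now the shifts, taken level by level. In the calculation, going from B3LYP-D3(BJ)/def2-SVP to M06-2X/def2-TZVP//B3LYP-D3(BJ)/def2-SVP, in electronic energy in the gas phase, raises the barrier, counted from the minimum at the reactant end of the path, by 1.7 kcal/mol. For the remaining level, going from B3LYP-D3(BJ)/def2-SVP to ωB97M-V/def2-TZVP//B3LYP-D3(BJ)/def2-SVP, in electronic energy in the gas phase, raises the barrier, counted from the minimum at the reactant end of the path, by 1.5 kcal/mol.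

Then the barriers themselves, in that order of levels: the barrier in electronic energy above the minimum at the reactant end of the path in the gas phase, always with the saddle point and the minima on both sides as optimised at B3LYP-D3(BJ)/def2-SVP, comes to 30.9 kcal/mol at B3LYP-D3(BJ)/def2-SVP, 32.5 kcal/mol at M06-2X/def2-TZVP and 32.3 kcal/mol at ωB97M-V/def2-TZVP.

What does the step give back between its two minima? The geometry's own level yields a -47.6 kcal/mol reaction energy in electronic energy between the minima at the two ends of the path at B3LYP-D3(BJ)/def2-SVP in the gas phase. Next comes a -51.5 kcal/mol reaction energy in electronic energy between the minima at the two ends of the path at M06-2X/def2-TZVP//B3LYP-D3(BJ)/def2-SVP in the gas phase. The series closes with a -51.1 kcal/mol reaction energy in electronic energy between the minima at the two ends of the path at ωB97M-V/def2-TZVP//B3LYP-D3(BJ)/def2-SVP in the gas phase.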